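Notes to self on the valence isomerisation of methylpyrazole, `C[c:6]1[nH][n:4][cH:8][cH:3]1`, to the bicycle `C[C:6]12N[N:4]1[CH:8]=[CH:3]2`.

Start with what sits where. C6 carries the methyl group and is bonded in the ring to C3 and to the nitrogen that bears hydrogen. That nitrogen is the only atom between C6 and N4. N4 has no hydrogen and is bonded to C8, and C8 is bonded to C3, each of these two carbons holding one hydrogen. The five-membered ring is thereby complete.

Now the bonds. C6-N4 forms, and it is the only bond that is new in the drawing. Once it is there, C6, N4 and the nitrogen with hydrogen make a three-membered ring, while C6, C3, C8 and N4 make a four-membered ring. The two rings share the new bond. In the product the one double bond left is drawn between C8 and C3. The reacting atoms C6 and N4 at the transition state make a ring of three atoms with the bridging nitrogen.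

What would one expect from the structures alone? The forecaster reasoned that the delocalised ring of the reactant would have to be given up entirely. It reasoned that the product, with its two small fused rings and two neighbouring nitrogens, should lie at much greater energy than the reactant. The forecaster argued that the methyl group could do little for a carbon turning tetrahedral. From this the forecaster concluded that the barrier should be very high. The forecaster inferred that the transition state would look like the product, with the new bond largely made. The forecaster pictured bond formation and ring puckering as a single motion, so it expected no intermediate on the way.

Conventions, so I do not mix them up later: barriers are counted from the minimum at the reactant end of the path; unless something else is named they are given in electronic energy, in the gas phase, at B3LYP-D3(BJ)/def2-SVP. Also, the bond orders are of Wiberg's kind, in the IAO basis.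

Walking the path from the reactant end, the thing to watch is the distance between C6 and N4 and what the energy is there. The calculation gives a point near the start: at 7% of the stretch of the path in which the bonds change the electronic energy at B3LYP-D3(BJ)/def2-SVP in the gas phase is 107.8 kcal/mol above the minimum at the reactant end of the path, with C6-N4 at 1.97 Å (bond order 0.26).

Where is the top? According to the calculation, the transition state comes at 23% of the stretch of the path in which the bonds change. On the position: the blind forecast that the transition state would be late does not hold: judged by how far the bond changes have come, the transition state is early.

Next look again at the same atom pair, past the top. The calculation finds that at 48% of the stretch of the path in which the bonds change the electronic energy at B3LYP-D3(BJ)/def2-SVP in the gas phase is 106.7 kcal/mol above the minimum at the reactant end of the path, with C6-N4 at 1.79 Å (bond order 0.68).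

Does anything interrupt the path between the two ends? On its shape: the blind forecast that the path would run in one stage holds: the path runs in one stage.

How high is the climb? The calculation gives a barrier of 110.2 kcal/mol in electronic energy above the minimum at the reactant end of the path at B3LYP-D3(BJ)/def2-SVP in the gas phase. A single-point check on the same geometries gives a barrier of 104.7 kcal/mol in electronic energy above the minimum at the reactant end of the path at ωB97M-V/def2-TZVP//B3LYP-D3(BJ)/def2-SVP in the gas phase. On the height: the blind forecast of 78.0 kcal/mol for the barrier in electronic energy above the minimum at the reactant end of the path at B3LYP-D3(BJ)/def2-SVP in the gas phase came out 32.2 kcal/mol too low.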